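In `C/[CH:9]=[C:5](/C)N[N:4](C)[CH:6]=O>>C[C@H:9]([CH:6]=O)[C@@:5]1(C)N[N:4]1C`, the reactant is an open chain with the double bond C5-C9 at one end and a formyl group at the other. C9 bears a methyl group and one hydrogen; C5 bears a methyl group and a nitrogen with one hydrogen. That nitrogen is joined to N4, which bears a methyl group and the formyl carbon C6. A carbon-carbon bond forms, a carbon-nitrogen bond forms, a carbon-nitrogen bond breaks and a carbon-carbon double bond becomes a single bond: this step and the other members of its class, steps that start from one molecule, taken from two public data sets and computed anew, share this pattern of bonds. Membership goes by the changing bonds and by which of them share an atom, not by what else the molecule bears; the largest member has 10 non-hydrogen atoms.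

Which bonds change, and between which atoms? N4-C6 breaks, and the formyl group is lost from nitrogen. The new bond C6-C9 forms, and the formyl group now stands on carbon. N4-C5 forms between the two ends of the chain's nitrogen-bearing part, and C5-C9 drops to a single bond.

What is new in the product? It holds a three-membered ring of C5, N4 and the nitrogen with one hydrogen. C5 is a ring carbon that bears a methyl group and C9. C9 bears a methyl group, one hydrogen and the formyl group, and both carbons are drawn as stereocentres.

What do the reacting atoms form at the saddle point? N4, C5, C9 and C6 form a ring of four atoms.

Counted from the minimum at the reactant end of the path: electronic energies, gas phase, geometries from B3LYP-D3(BJ)/def2-SVP throughout. This step's barrier reads 68.8 kcal/mol at B3LYP-D3(BJ)/def2-SVP and 65.7 kcal/mol at ωB97M-V/def2-TZVP, a move by -3.1 kcal/mol. Over 182 steps of the class, computed alike, that change has a median of -1.7 kcal/mol; its middle eight tenths run from -3.8 kcal/mol to +2.4 kcal/mol: this step lies inside that span. The class moves by -1.7 kcal/mol in the median, by less than its allowance; on a single step the median may help or not; for a next step of this class computed alike, add the class's median to its barrier at B3LYP-D3(BJ)/def2-SVP and allow 4.1 kcal/mol either way for the barrier at ωB97M-V/def2-TZVP: the sum lay that near in eight of ten or more of the steps counted. Taken as it is, this step's barrier at B3LYP-D3(BJ)/def2-SVP misses the one at ωB97M-V/def2-TZVP by 3.1 kcal/mol; the sum with the median, 67.1 kcal/mol, is 1.4 kcal/mol off, within the allowance. This step belongs to the 182 steps counted.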